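`COC(=O)[C:4](C)=[N+:6]=[N-:8].Cl[C:5]#[CH:7]`

On the diazo side of this reaction, the carbon that reacts, C4, carries a methyl group and a methyl ester group; on the alkyne side, one reacting carbon carries chlorine and the other carries a hydrogen: `COC(=O)[C:4](C)=[N+:6]=[N-:8].Cl[C:5]#[CH:7]>>COC(=O)[C@:4]1(C)[N:6]=[N:8][CH:7]=[C:5]1Cl`. The step drawn here, read from left to right, is a 1,3-dipolar cycloaddition of a diazo compound to an alkyne.

Take the partners one at a time. The diazo compound `COC(=O)[C:4](C)=[N+:6]=[N-:8]` holds a chain of three atoms, C4, N6 and N8, joined by double bonds, with a formal plus charge on the middle atom N6 and a formal minus charge on the end atom N8. C4 has no hydrogen: its two remaining bonds go to the methyl carbon and to the carbonyl carbon of the ester. The alkyne `[CH:7]#[C:5]Cl` consists of two carbons held by a triple bond, C5-C7, with chlorine on C5 and hydrogen on C7.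

Two bonds form. The new bond C4-C5 joins the carbon end of the diazo chain to the alkyne carbon that bears chlorine, and the new bond N8-C7 joins the nitrogen end to the alkyne carbon that bears hydrogen. In the same step C4-N6 drops to a single bond, and C5-C7 drops from a triple to a double bond. At the saddle point the reacting atoms C4, C5, C7, N8 and N6 form a ring of five atoms.

The product `COC(=O)[C@:4]1(C)[N:6]=[N:8][CH:7]=[C:5]1Cl` contains a new five-membered ring and carries no formal charges. Its C4 now bears four different neighbours, the methyl group, the ester group, N6 and C5, and is drawn as a single stereocentre.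

Geometries from B3LYP-D3(BJ)/def2-SVP; on them electronic energies in the gas phase, barriers from the separated molecules. This step's barrier is 13.2 kcal/mol at B3LYP-D3(BJ)/def2-SVP and 16.4 kcal/mol at B3LYP-D3(BJ)/def2-TZVP: it moves by +3.2 kcal/mol. The 226 steps of its class computed alike show +2.8 kcal/mol in the median for that change, eight of ten between +1.8 kcal/mol and +4.6 kcal/mol: this step lies inside that span. Add the class's median to a barrier at B3LYP-D3(BJ)/def2-SVP: in eight of ten or more of these steps the sum lay within 1.8 kcal/mol of the barrier at B3LYP-D3(BJ)/def2-TZVP; on a next step of the class allow for as much. On this step itself 13.2 kcal/mol with the median added gives 16.0 kcal/mol, 0.4 kcal/mol from the 16.4 kcal/mol at B3LYP-D3(BJ)/def2-TZVP: within that allowance.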